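I start with what is drawn. The diene is `[CH2:9]=[CH:3][CH:4]=[CH2:5]`, four carbons, a methylene end at C9 and another at C5, nothing else on it. The partner is `O=C1C=CC(=O)[C:6](Cl)=[CH:2]1`, a six-membered ring with two carbonyl groups. C6 carries the chlorine and sits next to one carbonyl carbon. C2 carries a hydrogen and sits next to the other carbonyl carbon.

Now the bonds. C9-C6 forms. C5-C2 forms. C9-C3 and C4-C5 each drop to a single bond, C3-C4 rises to a double bond, and C6-C2 drops to a single bond. The reacting atoms form a ring of six atoms at the saddle point, and the shape is exo. The product is `O=C1C=CC(=O)[C@@]2(Cl)CC=CC[C@@H]12`.

What would one expect before any number? The forecaster reasoned that both carbonyl groups pull electron density out of the double bond under attack, and that the chlorine pulls further. It reasoned that the diene must pay for reaching its reactive shape. The barrier was therefore expected under that of a plain alkene, yet over that of the most reactive partners. For the reaction energy the forecaster reasoned that two pi bonds turn into two sigma bonds. It expected the interrupted conjugation of the ring to take something back.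

I need a convention now: energies are given in electronic energy at ωB97M-V/def2-TZVP//B3LYP-D3(BJ)/def2-SVP in the gas phase, unless something else is named, and a barrier is counted from the separated molecules. For the climb I get a 17.1 kcal/mol barrier in electronic energy above the separated molecules at ωB97M-V/def2-TZVP//B3LYP-D3(BJ)/def2-SVP in the gas phase. On that height, the blind forecast of 14.0 kcal/mol for the barrier in electronic energy above the separated molecules at ωB97M-V/def2-TZVP//B3LYP-D3(BJ)/def2-SVP in the gas phase lies 3.1 kcal/mol under the calculated value. The other side of the step comes with a reaction energy in electronic energy between the separate, relaxed molecules of the two sides at ωB97M-V/def2-TZVP//B3LYP-D3(BJ)/def2-SVP in the gas phase that comes to -46.0 kcal/mol. The blind forecast of -33.0 kcal/mol for the reaction energy in electronic energy between the separate, relaxed molecules of the two sides at ωB97M-V/def2-TZVP//B3LYP-D3(BJ)/def2-SVP in the gas phase lies 13.0 kcal/mol over the calculated value.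

Next question: from where do I count? The two partners can meet in a complex, and from there the same saddle point stands behind a 20.1 kcal/mol barrier in electronic energy above the complex of the two partners at ωB97M-V/def2-TZVP//B3LYP-D3(BJ)/def2-SVP in the gas phase. At the level of the geometry itself, counted from the complex of the two partners the barrier in electronic energy at B3LYP-D3(BJ)/def2-SVP in the gas phase is 5.7 kcal/mol higher than counted from the separated molecules. One caution: in a basis of this size each partner borrows the other's basis functions once the two are close, which lowers the complex and the transition state by a few kcal/mol against the separated molecules (basis-set superposition).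

Then the level, same geometries throughout: the barrier in electronic energy above the separated molecules in the gas phase, always with the saddle point and the minima on both sides as optimised at B3LYP-D3(BJ)/def2-SVP, comes to 10.9 kcal/mol at B3LYP-D3(BJ)/def2-SVP, 13.0 kcal/mol at M06-2X/6-31G(d), 15.3 kcal/mol at ωB97X-D/def2-SVP and 17.1 kcal/mol at ωB97M-V/def2-TZVP. Taken singly, set against B3LYP-D3(BJ)/def2-SVP, M06-2X/6-31G(d)//B3LYP-D3(BJ)/def2-SVP raises the barrier, counted from the separated molecules, by 2.1 kcal/mol, both in electronic energy in the gas phase. Likewise, set against B3LYP-D3(BJ)/def2-SVP, ωB97X-D/def2-SVP//B3LYP-D3(BJ)/def2-SVP raises the barrier, counted from the separated molecules, by 4.4 kcal/mol, both in electronic energy in the gas phase.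

The medium comes at the end. For toluene, going from the gas phase to the SMD (solvation model based on density) continuum model of toluene at B3LYP-D3(BJ)/def2-SVP, in electronic energy, moves the barrier, counted from the separated molecules, by 0.0 kcal/mol, which counts as about the same. For acetonitrile, going from the gas phase to the SMD (solvation model based on density) continuum model of acetonitrile at B3LYP-D3(BJ)/def2-SVP, in electronic energy, lowers the barrier, counted from the separated molecules, by 1.2 kcal/mol.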